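In `CC(C)C=[C:1]=[O:8].O=[C:9]=[CH:3]C(F)(F)F>>CC(C)/C=[C:1]1/[O:8][C:9](=O)[C@@H:3]1C(F)(F)F` you have two bonds to make, C3-C1 and C9-O8, and two bonds that each drop to a single bond, C3-C9 and C1-O8. As drawn, from left to right, this step is a [2+2] cycloaddition of two ketenes to a 4-alkylidene beta-lactone (the diketene type). What are the two molecules? The left one, `CC(C)C=[C:1]=[O:8]`, is a ketene with an isopropyl group on its terminal carbon; that terminal carbon also carries one hydrogen and is double-bonded to the central carbon C1, and C1 is double-bonded to the oxygen O8. The right one, `O=[C:9]=[CH:3]C(F)(F)F`, is a ketene too: its central carbon C9 carries a double-bonded oxygen, and its terminal carbon C3 bears one hydrogen and the trifluoromethyl group. Which double bond of each ketene takes part? In the left ketene it is the carbon-oxygen bond C1-O8, and in the right ketene it is the carbon-carbon bond C3-C9. The other double bond of each molecule stays double as drawn. Where do the new bonds run? The new bond C3-C1 joins the terminal carbon of the right ketene to the central carbon of the left ketene, and the new bond C9-O8 joins the central carbon of the right ketene to the oxygen of the left ketene. What do you get? You get `CC(C)/C=[C:1]1/[O:8][C:9](=O)[C@@H:3]1C(F)(F)F`, with a new four-membered ring of C1, O8, C9 and C3. In it, C1 carries an exocyclic double bond to the carbon with the isopropyl group, O8 is the ring oxygen, C9 is a carbonyl carbon, and C3 is a stereocentre with its hydrogen and the trifluoromethyl group. In this class two molecules meet at the saddle point; level, geometries and harmonic frequencies: B3LYP-D3(BJ)/def2-SVP, gas phase; both barriers count from the separated molecules. Zero-point energy is what a molecule's vibrations keep at absolute zero; a barrier takes in its change from starting point to saddle point. A correction of +1.1 kcal/mol leads from 26.0 kcal/mol in electronic energy to 27.1 kcal/mol with zero-point energy. In the 272 reactions counted for this class the median correction is +1.3 kcal/mol, four in five from +0.8 kcal/mol to +1.9 kcal/mol. For a further reaction of the class: its electronic barrier plus 1.3 kcal/mol, margin 0.6 kcal/mol: enough in at least four of five counted reactions. Here: 27.3 kcal/mol by the sum, 27.1 kcal/mol by the calculation: 0.2 kcal/mol apart, inside the margin.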